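Student: What do the reacting atoms carry in this step, and which bonds differ between its two sides?

Tutor: Start with the drawing, `C/[CH:7]=[CH:4]/[N-:6][N+:3]#[C:5]c1ccc(C#N)cc1>>C[C@H:7]1[CH:4]=[N:6][N:3]=[C:5]1c1ccc(C#N)cc1`, and with the two ends of the reacting chain: C5 carries a phenyl ring with a cyano group at its para position, and C7 carries a methyl group and one hydrogen. The step drawn here, read from left to right, is a 1,5-electrocyclisation of an N-vinyl nitrile imine.

The reactant is an open chain of five atoms, running C7, C4, N6, N3, C5. C4 carries one hydrogen and is doubly bonded to C7, with the methyl group and N6 drawn trans across that double bond. N6 bears a formal negative charge and N3 a formal positive charge, and N3 is triply bonded to C5. The product is a neutral five-membered ring of three carbons and two nitrogens. The new bond is C5-C7, which closes that ring. No bond breaks. N6-C4 rises to a double bond, C4-C7 drops to a single bond, and C5-N3 drops to a double bond. In the product C7 has four different neighbours, namely the methyl group, a hydrogen, C4 and C5, and it is drawn as a stereocentre of one defined configuration. C5 has three neighbours: the aryl ring, N3 and C7.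

Each reaction energy is taken between the reactant and the product, each at its lowest located minimum; electronic energies in the gas phase are used throughout; one set of geometries, optimised at B3LYP-D3(BJ)/def2-SVP, serves both levels. The reaction energy of this step is -35.9 kcal/mol at B3LYP-D3(BJ)/def2-SVP, -50.4 kcal/mol at ωB97M-V/def2-TZVP, a shift of -14.5 kcal/mol. Over 153 counted steps of this class, shifts run from -12.7 kcal/mol to -10.4 kcal/mol in eight cases of ten, with a median of -11.4 kcal/mol; among those counted, this step lies under that span. On a further step of the class, take 11.4 kcal/mol off its reaction energy at B3LYP-D3(BJ)/def2-SVP to estimate the one at ωB97M-V/def2-TZVP; 1.3 kcal/mol is the margin (how far that span reaches from its median); that margin is on the change of level alone. Applied to this step, the rule turns -35.9 kcal/mol into -47.3 kcal/mol (less 11.4 kcal/mol); at ωB97M-V/def2-TZVP the calculation gives -50.4 kcal/mol, a gap of 3.1 kcal/mol, outside the margin; the rule aside, 14.5 kcal/mol separates the value at B3LYP-D3(BJ)/def2-SVP from the value at ωB97M-V/def2-TZVP.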